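`C[C:9](=[S:6])[O:1][c:4]1ccc(C#N)cc1`

Student: How does the aryl ring get from oxygen to sulfur in this molecule?

Tutor: Where between O1 and S6 does C4 stand at the transition state? Let us start from the drawing: `C[C:9](=[S:6])[O:1][c:4]1ccc(C#N)cc1>>C[C:9]([S:6][c:4]1ccc(C#N)cc1)=[O:1]`. As drawn, from left to right, this step is a 1,3 shift of an aryl group from oxygen to sulfur in O-aryl thiono compounds. On the left, C9 carries a methyl group, a double bond to S6 and a single bond to O1, and O1 joins C9 to the ring carbon C4. The ring has a cyano group on the carbon para to C4. On the right, S6 is the atom bound to C4, and O1 is double-bonded to C9.

Reading across, the new bond is C4-S6, and C4-O1 breaks. In the same step, O1-C9 rises to a double bond and C9-S6 drops to a single bond. How long are the two bonds to C4 at the ends of the path, and how long at the transition state? The optimised structures have C4-O1 measuring 1.39 Å at the reactant end of the path and C4-S6 measuring 1.78 Å at the product end of the path. Between them lies a saddle point with a single imaginary frequency of 576i cm-1, and there the calculation finds C4-S6 at 2.25 Å and C4-O1 at 1.83 Å at the transition state.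

How far has each bond come at that point? By bond order is meant the Wiberg bond order in the IAO basis, by charge the IAO charge, at B3LYP-D3(BJ)/def2-SVP. C4-S6 stands at 54% of its change in bond order at the transition state, and C4-O1 stands at 52% of its change in bond order. The step has a synchronicity of 0.98 at the transition state. And the bonds to C9? The transition state has an O1-C9 bond order of 1.48 at the transition state and a C9-S6 bond order of 1.38. The transition state is central, and the path has a single stage.

Which atom gives up electrons as C4 crosses over? S6 goes from -0.13 e on S6 at the reactant end of the path to -0.01 e on S6 at the transition state. O1 goes from -0.28 e on O1 at the reactant end of the path to -0.34 e on O1 at the transition state. On C4 the charge runs from 0.21 e on C4 at the reactant end of the path to 0.16 e on C4 at the transition state.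

How high is the step, and where does it end? The setting, unless another is named: free energy (harmonic, 1 atm), B3LYP-D3(BJ)/def2-TZVP//B3LYP-D3(BJ)/def2-SVP, the gas phase, with a barrier measured from the minimum at the reactant end of the path. The calculation gives a barrier of 36.4 kcal/mol above the minimum at the reactant end of the path, in free energy (harmonic, 1 atm) at B3LYP-D3(BJ)/def2-TZVP//B3LYP-D3(BJ)/def2-SVP in the gas phase. The step ends with a reaction energy that comes to -13.7 kcal/mol between the minima at the two ends of the path, in free energy (harmonic, 1 atm) at B3LYP-D3(BJ)/def2-TZVP//B3LYP-D3(BJ)/def2-SVP in the gas phase.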